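`C[C:2](=O)[O:4]/[CH:5]=[C:7](/CC#N)[C:8](C)=[O:1]>>C[C:2](=O)[O:1]/[C:8](C)=[C:7](/CC#N)[CH:5]=[O:4]`

`C[C:2](=O)[O:4]/[CH:5]=[C:7](/c1ccncc1)[C:8](C)=[O:1]>>C[C:2](=O)[O:1]/[C:8](C)=[C:7](/c1ccncc1)[CH:5]=[O:4]`

One class holds both reactions shown: taken from left to right as drawn, either one is a 1,5-shift of an acyl group between the two oxygens of an enol ester of a 1,3-dicarbonyl compound.

Same in both reactions: the labelled atoms and the bonds that change among them. One description covers the cyanomethyl member and the 4-pyridyl member. Left-hand side of each: an acetyl group, with C2 as its carbonyl carbon, is bonded to O4; O4 is bonded to C5, which carries one hydrogen and is double-bonded to C7; C7 is bonded to C8, the carbonyl carbon of a methyl ketone, with O1 as its carbonyl oxygen. Right-hand side of each: the acetyl group is bonded to O1; O1 is bonded to C8, which is double-bonded to C7; C5 is an aldehyde carbon with O4 as its carbonyl oxygen. New on the right: O1-C2 forms. Gone from the left: O4-C2 breaks. C8-C7 rises to a double bond and C5-O4 rises to a double bond, while O1-C8 drops to a single bond and C7-C5 drops to a single bond. The one changed group stands on C7, an atom whose bonds change, on both sides. In the cyanomethyl member that group is a methylene carrying a cyano group, joined to C7 through the methylene carbon. In the 4-pyridyl member it is a pyridine ring, joined to C7 through the ring carbon opposite the ring nitrogen. Counted from that group, C5 and C8 are next to C7, and O4 and O1 lie beyond them.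

One definition serves both members: right-hand side less left-hand side, taken between the reactant and the product, each at its lowest located minimum; which member has the lower, that is the more negative, reaction energy is said only for differences above 1.0 kcal/mol; only the level changes; the reaction energies stay electronic and in the gas phase; reactants and products keep the structures optimised at B3LYP-D3(BJ)/def2-SVP, at whichever level their energy is computed.

At B3LYP/def2-SVP, 4.6 kcal/mol is computed as the reaction energy of the cyanomethyl member, 4.4 kcal/mol as that of the 4-pyridyl member: a difference of 0.2 kcal/mol, too close to call.

The cyanomethyl member has a reaction energy of 3.8 kcal/mol at B3LYP-D3(BJ)/def2-SVP, the 4-pyridyl member one of 2.6 kcal/mol, so that the 4-pyridyl member lies 1.2 kcal/mol lower.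

Subtracting the cyanomethyl member's reaction energy from the 4-pyridyl member's gives the energy of a formal exchange: the 4-pyridyl member's reaction forwards, the cyanomethyl member's backwards.

On going from B3LYP/def2-SVP to B3LYP-D3(BJ)/def2-SVP the reaction energy of the cyanomethyl member shifts by -0.8 kcal/mol, the one of the 4-pyridyl member by -1.8 kcal/mol; the difference was -0.2 kcal/mol and becomes -1.2 kcal/mol: a change of 1.0 kcal/mol.

From 235 reactions of this class 311 pairs were formed and counted: by size, reaction energies shift by 0.6 kcal/mol in the median and differences change by 0.3 kcal/mol; eight in ten differences change by no more than 1.0 kcal/mol; 104 pairs can be ranked at B3LYP/def2-SVP, and at B3LYP-D3(BJ)/def2-SVP the ranking is unchanged in 61, reversed in 2 and lost, as too close, in 41; this pair is one of the pairs counted for the class.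

Looking ahead to the next pair of this class, carry the difference at B3LYP/def2-SVP over unchanged; eight times out of ten the difference at B3LYP-D3(BJ)/def2-SVP lies within 1.0 kcal/mol of that; of the 104 ranked pairs the ranking survives in 61; one reaction energy alone shifts by 0.6 kcal/mol in the median, at least double the 0.3 kcal/mol of a difference; what is measured is the change of level, not the error of either level.

This pair's own difference changes by 1.0 kcal/mol between the two settings, within the rule's 1.0 kcal/mol; no ranking can be given at B3LYP/def2-SVP; at B3LYP-D3(BJ)/def2-SVP the 4-pyridyl member is the lower.

How often such an estimate holds was counted on some computed cases of the class; for further cases it may hold less often.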